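`C[CH:5](C)[N:7](O)[CH:1]=[O:9]`

Hydroxyl, isopropyl and formyl groups all sit on one nitrogen, N7, in `C[CH:5](C)[N:7](O)[CH:1]=[O:9]>>C[CH:5](C)[O:9]/[CH:1]=[N:7]/O`. The bonds that change in this step: a carbon-oxygen bond forms, a carbon-nitrogen bond breaks, a carbon-nitrogen single bond becomes a double bond and a carbon-oxygen double bond becomes a single bond; the members of its class, steps that start from one molecule, drawn from two public data sets and recomputed here, share this pattern. Membership goes by the changing bonds and by which of them share an atom, not by what else the molecule bears; the largest member has 10 non-hydrogen atoms. Now the atoms, for my own later use. C5 is the methine carbon of the isopropyl group: two methyl groups, one hydrogen, and its bond to N7. C1 is the formyl carbon: one hydrogen, its bond to N7, and a double bond to O9. N7 bears no hydrogen, and the molecule is a formamide with a hydroxyl group on nitrogen. The four reacting atoms make a chain as drawn, C5 to N7 to C1 to O9, and the two ends of that chain, C5 and O9, share no bond in the reactant. C5-N7 breaks and C5-O9 forms, and the isopropyl group ends up on oxygen. In the same step N7-C1 rises to a double bond and C1-O9 drops to a single bond. At the saddle point the reacting atoms form a ring of four atoms. New in the product: O9 bears C5 and C1 through two single bonds, and N7 bears the hydroxyl group and its double bond to C1. On geometries from B3LYP-D3(BJ)/def2-SVP throughout: electronic energies in the gas phase, with barriers from the minimum at the reactant end of the path. This step's barrier is 64.0 kcal/mol at B3LYP-D3(BJ)/def2-SVP and 66.5 kcal/mol at ωB97M-V/def2-TZVP: it moves by +2.5 kcal/mol. Its class, 122 steps computed alike, has a median of -1.3 kcal/mol for that change, with eight of ten from -2.6 kcal/mol to +2.0 kcal/mol: this step lies over the upper end of that span. The class's median move, -1.3 kcal/mol, is smaller than the allowance, so it is the allowance that counts; take the barrier at B3LYP-D3(BJ)/def2-SVP of a next step computed alike and add the median of its class; the barrier at ωB97M-V/def2-TZVP should lie within 3.3 kcal/mol of that: the sum lay that near in eight of ten or more of the steps counted. With nothing added this step's barrier at B3LYP-D3(BJ)/def2-SVP lies 2.5 kcal/mol from the one at ωB97M-V/def2-TZVP; the class's median brings it to 62.7 kcal/mol, which is 3.8 kcal/mol off: outside the allowance; here the barrier at B3LYP-D3(BJ)/def2-SVP taken as it is lies nearer than the sum. The 122 steps counted include this step.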